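I start with what is drawn. The reactant is `C[C:2](C)=[N:3]C[N:9]=[C:1]=O`. C2 carries two methyl groups and is double-bonded to N3. N3 is joined to a methylene group, and that methylene is joined to N9. N9 is double-bonded to C1, and C1 carries a doubly bonded oxygen. So one carbon atom is all that links the two nitrogens.

Now the product, `C[C:2]1(C)[C:1](=O)[N:9]2C[N:3]21`. I go through the changes one at a time. C2-C1 forms. N3-N9 forms. C2-N3 drops to a single bond. N9-C1 drops to a single bond. The reacting atoms C2, C1, N9 and N3 form a ring of four atoms at the transition state. In the drawn product the methylene, N3 and N9 make a three-membered ring as well, and the two rings share the nitrogen-nitrogen edge.

What would one say from the structures alone? The forecaster reasoned that C1 is the most electrophilic centre and that the carbon-carbon connection is the easier of the two to make. It expected the nitrogen-nitrogen closure to trail, since that closure would bring two lone pairs side by side and would force the small ring. The forecaster thought that no intermediate could survive between the two events, so it expected a single saddle. The forecaster judged the product framework costly, so it expected the saddle to resemble the product. On the same reasoning the barrier was expected to be very high.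

Now I walk the path. I fix the conventions before anything else: the level is B3LYP-D3(BJ)/def2-SVP in the gas phase and the energies are given in electronic energy, unless something else is named; a barrier is counted from the minimum at the reactant end of the path. For the bonds, the bond orders are of Wiberg's kind, in the IAO basis and the charges are IAO charges.

I look at the two closing contacts near the reactant end of the stretch. There, at 26% of the stretch of the path in which the bonds change the electronic energy at B3LYP-D3(BJ)/def2-SVP in the gas phase is 61.7 kcal/mol above the minimum at the reactant end of the path, with C2-C1 at 1.89 Å (bond order 0.29), N3-N9 at 2.13 Å (0.10).

Next I want the top. Where is it? The transition state comes at 52% of the stretch of the path in which the bonds change. On its position: the blind forecast that the transition state would be late does not hold: judged by how far the bond changes have come, the transition state is central.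

How high is it? The saddle point stands for a barrier of 74.0 kcal/mol in electronic energy above the minimum at the reactant end of the path at B3LYP-D3(BJ)/def2-SVP in the gas phase. Single-point energies on the same geometries yield a barrier of 73.7 kcal/mol in electronic energy above the minimum at the reactant end of the path at ωB97M-V/def2-TZVP//B3LYP-D3(BJ)/def2-SVP in the gas phase. As for the height, the blind forecast of 48.0 kcal/mol for the barrier in electronic energy above the minimum at the reactant end of the path at B3LYP-D3(BJ)/def2-SVP in the gas phase lies 26.0 kcal/mol under the calculated value.

Which contact is ahead at the top? I check the bond orders, and at the transition state, N3-N9 is less advanced than C2-C1. I also want the midpoints of each change. C2-C1 is half changed at 37% of the stretch of the path in which the bonds change. N3-N9 is half changed at 56% of that stretch. The sequence: the blind forecast that C2-C1 would change before N3-N9 along the path holds: along the path C2-C1 changes before N3-N9.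

Is there any stop on the way? The forecast that the path would run in one stage holds: the path runs in one stage.

Last, I look at the same two contacts at the product end of the stretch, where both rings are about to be complete. In the calculation, at 99% of the stretch of the path in which the bonds change the electronic energy at B3LYP-D3(BJ)/def2-SVP in the gas phase is 62.9 kcal/mol above the minimum at the reactant end of the path, with C2-C1 at 1.52 Å (bond order 0.91), N3-N9 at 1.71 Å (0.82).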